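`[Au+:5]<-1(<-[C:4](#[C:2]1C)c1cc(ccc1[NH2:3])S(NCc1ccc(OC)cc1)(=O)=O)<-[P:1](C(C)C)(C(C)C)C(C)C`

Beside Au5 sit P1 and the alkyne C4-C2, whose carbons share one side-on hold on the metal: `[Au+:5]<-1(<-[C:4](#[C:2]1C)c1cc(ccc1[NH2:3])S(NCc1ccc(OC)cc1)(=O)=O)<-[P:1](C(C)C)(C(C)C)C(C)C>>[Au:5](<-[P:1](C(C)C)(C(C)C)C(C)C)[C:4]1c2cc(S(=O)(NCc3ccc(OC)cc3)=O)ccc2[NH2+:3][C:2]=1C`.

The step is the attack of an ortho heteroatom on an aryl alkyne bound to gold. The aryl ring on C4 carries the amino nitrogen N3 on the neighbouring ring carbon. Para to N3 stands a sulfonamide, whose nitrogen bears a methoxybenzyl group, and C2 carries a methyl group. A neural network potential named OrbMol v2 yielded both geometries and energies. At the start Au5 carries triisopropylphosphine. The complex is a singly charged cation, treated without a counterion. As the drawing has it, C2-N3 forms while Au5-C2 breaks. At the finish Au5 holds P1 and C4 as its only neighbours, N3 is bonded to C2 and still carries its hydrogens, and C2, C4 and N3 belong to a ring fused to the aryl ring, the frame of an indole.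

The drawing leaves several matters open. How far apart are C2 and N3 at the top? Does Au5 let go of C2 early, and when does it settle on C4? How much of the triple bond survives at the top, and does the metal stay in line with P1 and C4?

C2-N3 is 2.30 Å at the top and 1.52 Å at the finish. Au5-C2 passes from 2.32 Å at the outset to 2.87 Å at the top and to 3.09 Å at the finish. Au5-C4 is 2.30 Å at the outset, 2.11 Å at the top and 2.07 Å at the finish. The angle Au5-C4-C2 is 75° at the outset, 114° at the top and 129° at the finish. C4-C2 is 1.22 Å at the outset, 1.26 Å at the top and 1.33 Å at the finish. Au5-P1 is 2.31 Å at the outset, 2.31 Å at the top and 2.32 Å at the finish, and the angle P1-Au5-C4 moves from 168° at the top to 176° at the finish.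

OrbMol v2 imitates ωB97M-V/def2-TZVPD; a small network taught at that level on like steps corrected the electronic energies. Two questions remain: what does the passage over the top cost, and where does the finish lie against the outset? Values are gas-phase electronic energy, measured from the starting minimum, save where noted. The path opens with a climb of 18.3 kcal/mol in electronic energy to the saddle point. One starting conformer underlies the barrier. Zero-point energy is left out of the electronic energies. End minus start is -0.8 kcal/mol in electronic energy, too little to call one the lower. The thermal terms stem from the uncorrected potential. With those terms added, the same top stands at 18.0 kcal/mol as the free energy of activation at 298 K and one atmosphere (low modes after Grimme). In free energy at 298 K, end minus start is 2.9 kcal/mol.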